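Take the reaction as drawn, `Cl[C:2]#[N+:4][O-:5].COc1ccc(C[C:9]#[CH:6])cc1>>COc1ccc(C[c:9]2[c:2](Cl)[n:4][o:5][cH:6]2)cc1`, and start with what sits on or next to the reacting atoms. The step drawn here, read from left to right, is a 1,3-dipolar cycloaddition of a nitrile oxide to an alkyne. What does the first molecule carry? In `[O-:5][N+:4]#[C:2]Cl` you find a chlorine on C2, and that chlorine is the one substituent on the chain of C2, N4 and O5. C2 is triply bonded to N4, N4 carries the formal plus charge, and O5, the terminal atom, carries the formal minus charge. And the second molecule? In `[CH:6]#[C:9]Cc1ccc(OC)cc1` the triple bond runs between C9 and C6. C6 is the terminal carbon and bears one hydrogen. C9 bears a methylene group, and that methylene links it to a benzene ring, which carries a methoxy group para to the methylene. You have, then, a hydrogen at one end of the alkyne and a carbon substituent at the other.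

Which atoms meet? Two bonds form: C2-C9, between the carbon with the chlorine and the carbon with the methylene, and O5-C6, between the oxygen and the carbon with the hydrogen. C2-N4 and C9-C6 are both drawn as triple bonds in the reactants, and neither stays triple. At the saddle point the reacting atoms form a ring of five atoms. Does any reacting atom lose its substituent? No: no bond breaks here. What is new in the product is a five-membered ring with oxygen and nitrogen as neighbours, chlorine on C2, the methylene on C9 and hydrogen on C6, and the formal charges on N4 and O5 are gone.

On geometries from B3LYP-D3(BJ)/def2-SVP throughout: electronic energies in the gas phase, with barriers from the separated molecules. Between B3LYP-D3(BJ)/def2-SVP and B3LYP-D3(BJ)/def2-TZVP this step's barrier moves by +2.6 kcal/mol: from 5.0 kcal/mol to 7.6 kcal/mol. For that change the class's median is +2.8 kcal/mol over 118 steps computed alike; eight of ten lie between +2.1 kcal/mol and +3.7 kcal/mol; this step lies inside that span. Add the class's median to a barrier at B3LYP-D3(BJ)/def2-SVP: in eight of ten or more of these steps the sum lay within 0.9 kcal/mol of the barrier at B3LYP-D3(BJ)/def2-TZVP; on a next step of the class allow for as much. This step's own sum, 7.8 kcal/mol, misses its barrier at B3LYP-D3(BJ)/def2-TZVP by 0.2 kcal/mol: within the allowance; without the median added the miss is 2.6 kcal/mol; this step is one of the 118 steps counted.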